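Reading the groups off the drawing of `COC(=O)[CH:4]=[N+:7]=[N-:2].CS(=O)(=O)/[N:3]=[CH:5]/C>>COC(=O)[C@@H:4]1[N:7]=[N:2][N:3](S(C)(=O)=O)[C@H:5]1C`: C4 carries a methyl ester group and one hydrogen, C5 carries a methyl group and one hydrogen, and N3 carries a methylsulfonyl group.

The step drawn here, read from left to right, is a 1,3-dipolar cycloaddition of a diazo compound to an imine.

The diazo molecule is methyl diazoacetate. C4 is its diazo carbon, and the chain runs C4, N7, N2, with a formal plus charge on the middle nitrogen N7 and a formal minus charge on the terminal nitrogen N2. Neither nitrogen bears any other group. The second molecule is the imine of acetaldehyde with the sulfonyl group on nitrogen. C5 and N3 are joined by a double bond, and the methyl group and the sulfonyl group are drawn trans across it.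

Two bonds form: C4-C5 joins the diazo carbon to the imine carbon, and N2-N3 joins the terminal nitrogen to the imine nitrogen. C4-N7 drops to a single bond, and C5-N3 drops to a single bond. N7-N2 is drawn as a double bond on both sides of the arrow. Nothing leaves, and every atom of both molecules ends up in the one product. At the saddle point the reacting atoms form a ring of five atoms, and the ester carbonyl group is s-trans to the reacting C4-N7 double bond.

New in the product is a five-membered ring, running C4, N7, N2, N3, C5. C4 and C5 are now stereocentres, each with its hydrogen and its original group. N3 bears the sulfonyl group as a ring nitrogen, and N7 and N2 carry no formal charge.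

Both barriers are electronic energies in the gas phase, counted from the separated molecules, on geometries from B3LYP-D3(BJ)/def2-SVP.

From B3LYP/def2-SVP to B3LYP-D3(BJ)/def2-SVP this step's barrier goes from 19.2 kcal/mol to 8.2 kcal/mol: by -11.0 kcal/mol.

For that change the class's median is -8.5 kcal/mol over 46 steps computed alike; eight of ten lie between -10.2 kcal/mol and -6.5 kcal/mol; this step lies under the lower end of that span.

What to allow for on a next step of this class computed alike: 2.0 kcal/mol around the barrier at B3LYP/def2-SVP with the class's median added, as in eight of ten or more of these steps.

This step's own sum, 10.7 kcal/mol, misses its barrier at B3LYP-D3(BJ)/def2-SVP by 2.5 kcal/mol: more than the allowance; with nothing added the two barriers lie 11.0 kcal/mol apart; this step is itself among the 46 steps counted.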